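`C[C:1](C)([S@@+:4](c1ccccc1F)[CH2-:5])[CH3:7]`

Sulfur S4 carries a positive charge and three carbon groups: an ortho-fluorophenyl ring, a tert-butyl group joined through its quaternary carbon C1, and the methylene carbon C5, which bears a negative charge. Next to C1 stands C7, one of the three methyl carbons of the tert-butyl group, and H7 is one of the hydrogens on C7. The step as drawn is `C[C:1](C)([S@@+:4](c1ccccc1F)[CH2-:5])[CH3:7]>>Fc1ccccc1[S:4][CH3:5].C[C:1](C)=[CH2:7]`. As drawn, from left to right, this step is an alpha',beta elimination of a free sulfonium ylide over five centres, the ylide carbon taking the beta hydrogen, giving an alkene and a sulfide. The left side is the single sulfonium ylide `[CH2-:5][S@+:4](c1ccccc1F)[C:1](C)(C)[CH3:7]`, neutral overall with its two opposite charges on neighbouring atoms. The right side holds two uncharged molecules: the sulfide `[CH3:5][S:4]c1ccccc1F`, which is methyl ortho-fluorophenyl sulfide, and the alkene `[CH2:7]=[C:1](C)C`, which is isobutene. H7-C5 is the new bond. C5 has two hydrogens on the left and three on the right, where it is the methyl group of the sulfide. H7-C7 breaks, and C7 ends as the methylene end of the alkene. C1-S4 breaks too, which takes the whole tert-butyl skeleton off sulfur. C7-C1 rises to a double bond. S4 is drawn with a defined configuration on the left, and as the sulfide sulfur on the right it has none. The geometries, the harmonic frequencies and the energies all come from one level, B3LYP-D3(BJ)/def2-SVP in the gas phase; throughout this class one molecule becomes two; a reaction energy here is the product side's energy less the reactant side's, taken between the separate, relaxed molecules of the two sides; each species counts as an ideal gas at 1 atm, 298.15 K; what is called the entropy term is minus the temperature times the change of entropy: plus where entropy is lost, minus where it is gained. This step's reaction energy: -31.9 kcal/mol in electronic energy, -45.8 kcal/mol in free energy; the correction is -13.9 kcal/mol. One molecule ends as two, so vibration has turned into free motion: the entropy term alone comes to -13.1 kcal/mol; the remaining -0.8 kcal/mol of the correction comes from zero-point energy and thermal enthalpy. Leaving the class aside and counting all 8,900 computed steps in which one molecule becomes two, none larger than 27 non-hydrogen atoms, the corrections have -15.2 kcal/mol as their median, and four in five of them lie from -17.1 kcal/mol to -13.4 kcal/mol; for a similar step of a class not counted here the rule by the count of molecules says: take 15.2 kcal/mol off its electronic reaction energy; margin 1.9 kcal/mol. That margin comes from the steps counted, most of which lose a small molecule, and does not hold for every class: many steps that split a molecule take off about 18 kcal/mol. The 62 steps counted for this class have their median correction at -13.0 kcal/mol, and four in five of the corrections lie between -13.9 kcal/mol and -12.0 kcal/mol; this step lies at the lower end of that range. On a further step of the class the estimate of the reaction energy in free energy is its electronic reaction energy less 13.0 kcal/mol, with a margin of 1.0 kcal/mol, and at least four in five of the counted corrections lie that near the median; a margin here is on the correction alone, not on the reaction energy's own accuracy. For this step the estimate by the count of molecules is -47.1 kcal/mol, the computed value -45.8 kcal/mol: 1.3 kcal/mol away, inside the count's margin of 1.9 kcal/mol. Worked with the class's median, -31.9 kcal/mol less 13.0 kcal/mol comes to -44.9 kcal/mol, which lies 0.9 kcal/mol from the computed -45.8 kcal/mol, inside the class's margin of 1.0 kcal/mol; on this step the class's rule is the closer of the two.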